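I read the drawing first. The reaction as drawn is `C1CC1[C:9]#[N+:6][O-:8].CN(C)C(=O)[C:4]#[N:3]>>CN(C)C(=O)[c:4]1[o:8][n:6][c:9](C2CC2)[n:3]1`. C9 carries a cyclopropyl ring and a triple bond to N6, and N6 carries O8, which bears the negative charge. C4 carries the carbonyl carbon of a dimethylamide group and a triple bond to N3. C9-N3 forms. O8-C4 forms. So a ring closes, and in the product it holds five atoms: O8, N6, C9, N3 and C4. The cyclopropyl ring stays on C9 and the amide stays on C4.

The step drawn here, read from left to right, is a 1,3-dipolar cycloaddition of a nitrile oxide to a cyano group.

One saddle point lies between these two ends. What do I call its barrier? Which kind of energy do I quote? Where do I put the zero? How high does each choice place that same saddle point? I take these one at a time.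

First the convention: unless something else is named, barriers are counted from the separated molecules and given in electronic energy, in the gas phase, at ωB97M-V/def2-TZVP//B3LYP-D3(BJ)/def2-SVP. The step has a barrier of 9.9 kcal/mol in electronic energy above the separated molecules at ωB97M-V/def2-TZVP//B3LYP-D3(BJ)/def2-SVP in the gas phase.

Next I add zero-point energy. The saddle point then sits at a barrier of 10.6 kcal/mol in electronic energy with zero-point energy above the separated molecules at ωB97M-V/def2-TZVP//B3LYP-D3(BJ)/def2-SVP in the gas phase. Enthalpy comes next, and I note a barrier of 10.2 kcal/mol in enthalpy above the separated molecules at ωB97M-V/def2-TZVP//B3LYP-D3(BJ)/def2-SVP in the gas phase. Free energy is my next kind, and the calculation places the step at a barrier of 23.2 kcal/mol in free energy (harmonic, 1 atm) above the separated molecules at ωB97M-V/def2-TZVP//B3LYP-D3(BJ)/def2-SVP in the gas phase. Treating the low modes separately, I write a barrier of 24.1 kcal/mol in free energy (low modes after Grimme, 1 atm) above the separated molecules at ωB97M-V/def2-TZVP//B3LYP-D3(BJ)/def2-SVP in the gas phase.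

A standard state names the reference at which each species is counted: for dissolved species the convention is a fixed molarity, for a gas a fixed pressure. Moving to the molar reference, I note a barrier of 21.3 kcal/mol in free energy (harmonic, 1 M) above the separated molecules at ωB97M-V/def2-TZVP//B3LYP-D3(BJ)/def2-SVP in the gas phase. With the low modes treated on that same reference, the count stands at a barrier of 22.2 kcal/mol in free energy (low modes after Grimme, 1 M) above the separated molecules at ωB97M-V/def2-TZVP//B3LYP-D3(BJ)/def2-SVP in the gas phase.

Now the zero. Every number so far starts from the separated molecules. The two partners also meet in a complex, and that minimum opens the path. I move my zero there and return to bare electronic energy. From that minimum the step has a barrier of 18.9 kcal/mol in electronic energy above the complex of the two partners at ωB97M-V/def2-TZVP//B3LYP-D3(BJ)/def2-SVP in the gas phase. In free energy, on the molar reference, the same saddle point stands at a barrier of 20.6 kcal/mol in free energy (harmonic, 1 M) above the complex of the two partners at ωB97M-V/def2-TZVP//B3LYP-D3(BJ)/def2-SVP in the gas phase.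

Last, I follow the path to its far end. The step shows a -50.8 kcal/mol reaction energy in electronic energy between the minima at the two ends of the path at ωB97M-V/def2-TZVP//B3LYP-D3(BJ)/def2-SVP in the gas phase. It also shows a -44.2 kcal/mol reaction energy in electronic energy between the minima at the two ends of the path at B3LYP-D3(BJ)/def2-SVP in the gas phase.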